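What can be read off the drawing before any number is asked for? The reactant `O=C1[C@@H]2[CH2:10][C@@H:4]2[O:3]1` holds a four-membered lactone ring fused to a three-membered carbon ring. C4 bears the ring oxygen O3 and the hydrogen H4, and the methylene carbon C10 sits next to it. In the labels of the other two channels, `[O:6]=[C:1]1[O:3][C@H:4]2[CH2:10][C@@H:8]12`, the carbonyl carbon C1 is bonded to O6, to O3 and to C8, and the two rings share C4 and C8.

Which bonds does each channel change? In channel 1, `O=C1[C@@H]2[CH2:10][C@@H:4]2[O:3]1>>O=C1[C@H]([CH3:10])[C-:4]=[O+:3]1`, C10-H4 forms while C4-H4 breaks and C4-C10 breaks, which leaves C4 with a formal negative charge beside a formally positive O3. In channel 3, `[O:6]=[C:1]1[O:3][C@H:4]2[CH2:10][C@@H:8]12>>[O+:6]#[C-:1].[O:3]=[CH:4][CH:8]=[CH2:10]`, C1-C8 breaks, C4-C10 breaks and C1-O3 breaks, and carbon monoxide stands beside an enal on the product side. In channel 2, `O=[C:1]1[O:3][C@H:4]2C[C@@H:8]12>>O=[C:1]=[CH:8]C[CH:4]=[O:3]`, C4-C8 breaks and C1-O3 breaks, and one open chain carries a ketene group and an aldehyde group.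

What would one say about the barriers from the drawings alone? The forecaster reasoned that channel 2 breaks only two bonds and that one of them belongs to both small rings. It reasoned that opening this shared bond would relieve both rings at once, so it expected channel 2 to have the smallest barrier. The forecaster argued that channel 3 gives stable products but should have to coordinate three bond breakings in separate parts of the molecule, and it expected a middle barrier there. The forecaster thought that channel 1 would leave a carbene-like carbon supported only by the ring oxygen, and that a tight hydrogen transfer to a high-energy product should have the largest barrier.

Before any height can be quoted, its convention has to be known: energies are given in electronic energy at ωB97X-D3/def2-TZVP in the gas phase, unless something else is named, and a barrier is counted from the reactant as the data set optimised it. The energies at ωB97X-D3/def2-TZVP are those of the data set of Grambow, Pattanaik and Green; the set checked for each saddle point that the motion of the imaginary mode fits the bonds that change and reports no path followed down from any of them; bond orders, charges and any energy named at B3LYP-D3(BJ)/def2-SVP are ours, on the data set's geometries. On the ranking, the blind forecast that the barriers would rise in the order channel 2, channel 3 and channel 1 does not hold: in rising order of the barrier in electronic energy at ωB97X-D3/def2-TZVP in the gas phase (above the reactant as the data set optimised it): channel 2, 27.5 kcal/mol; channel 1, 58.8 kcal/mol; channel 3, 65.0 kcal/mol.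

How wide is the gap between two of these channels? In the calculation, the barrier in electronic energy at ωB97X-D3/def2-TZVP in the gas phase (above the reactant as the data set optimised it) of channel 2 lies 31.3 kcal/mol below that of channel 1. No winner is named among these channels: the data set holds further channels from this reactant that are not told here.

What do the two sides of each channel say about energy? The reaction energies come out in rising order of the reaction energy in electronic energy at ωB97X-D3/def2-TZVP in the gas phase (between the two sides as the data set optimised them): channel 2, -8.4 kcal/mol; channel 3, -2.4 kcal/mol; channel 1, 34.5 kcal/mol.

The next thing to know is how far the bonds stand at each saddle point, and that needs a definition: by bond order is meant the Wiberg bond order in the IAO basis, by charge the IAO charge, at B3LYP-D3(BJ)/def2-SVP on the data set's geometries. For channel 1, on average the three forming and breaking bonds stand at 45% of their change in bond order at the transition state of channel 1. For channel 3, on average the three breaking bonds stand at 45% of their change in bond order at the transition state of channel 3. For channel 2, on average the two breaking bonds stand at 59% of their change in bond order at the transition state of channel 2. On the position of the saddle points, the transition state is central in all three channels.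

Do the bonds of one channel change evenly? The channels compare as follows, in rising order of the synchronicity at the transition state: channel 3, 0.65; channel 2, 0.94, and channel 1, 0.97, about the same. Within channel 3 the three breaking bonds can be set side by side: at the transition state of channel 3, C1-C8 is less advanced than C4-C10, and C4-C10 and C1-O3 are about equally far along at the transition state of channel 3.

Where does the charge sit at the saddle points? Channel 2 shows a charge of 0.49 e on C1 at the transition state of channel 2 and a charge of -0.48 e on O3. Channel 3 shows a charge of 0.40 e on C1 at the transition state of channel 3 and a charge of -0.39 e on O3. The migrating hydrogen of channel 1 carries a charge of 0.21 e on H4 at the transition state of channel 1, beside a charge of -0.27 e on C10.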